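What did the forecaster have in hand? The drawn reactant `[H]/N=C\[C:6](=[CH:4]/C)[O:9][CH:2]=O`, the drawn product `[H]/N=C\C(=O)C(C)C=O`, the list of bonds that change, and the method to be used. It had no energy, no geometry and no frequency from the calculation.

What do the drawings themselves say? A formyl group hangs on the oxygen O9, and O9 sits on C6. C6 is doubly bonded to C4, which carries a methyl group, and C6 also carries the imine branch. In the product the formyl carbon C2 is bonded to C4. The bond C4-C2 forms and the bond C2-O9 breaks. C6-O9 rises to a double bond, and C4-C6 drops to a single bond. The imine branch is drawn the same on both sides. The reacting atoms C2, O9, C6 and C4 make a ring of four atoms at the transition state.

How did the forecast run from there? The forecaster reasoned that a shift through four centres gets no help from orbital symmetry. It expected the formyl group to sit roughly midway over the enol fragment, with both changing bonds stretched. The forecaster argued that a strong driving force should keep the transition state from lying near the product end. It also thought that the carbon-oxygen single bond would have to stretch before the new carbon-carbon bond could pay anything back, so that the transition state should be central. The forecaster judged that shifts of this kind would be costly, and it guessed its barrier from that.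

Where do the two changing bonds stand at the saddle point? The breaking bond starts as C2-O9 at 1.36 Å at the reactant end of the path, and the optimised saddle point has C2-O9 at 1.76 Å at the transition state. For this bond, the forecast of 1.92 Å for C2-O9 came out 0.16 Å too long.

And the new bond? At the same geometry the calculation finds C4-C2 at 2.02 Å, on its way to C4-C2 at 1.53 Å at the product end of the path. The blind forecast of 2.18 Å for C4-C2 at the transition state came out 0.16 Å too long.

How does the saddle point move? It carries a single imaginary frequency of 655i cm-1. Within that motion, of the stretching of the two forming and breaking bonds in the imaginary mode, C2-O9 makes up 57%, and of the stretching of the two forming and breaking bonds in the imaginary mode, C4-C2 makes up 43%.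

How far has the bonding changed there? A convention is needed for this question: by bond order is meant the Wiberg bond order in the IAO basis, by charge the IAO charge, at B3LYP-D3(BJ)/def2-SVP. The migrating carbon is held by C2-O9 with a bond order of 0.50 at the transition state and C4-C2 with a bond order of 0.44. The enol fragment shows C6-O9 with a bond order of 1.40 and C4-C6 with a bond order of 1.29. Counted as progress, C2-O9 has made 52% of its change in bond order, while C4-C2 has made 46% of its change in bond order. In the computed bond orders, on average the two forming and breaking bonds stand at 49% of their change in bond order. On the place of the saddle point along the path, the blind forecast that the transition state would be central holds: this is a central transition state. As to the course of the path, the path has a single stage.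

How high is the climb, and what lies at its other end? One convention covers the energies: what follows is electronic energy at M06-2X/def2-TZVP on geometries from B3LYP-D3(BJ)/def2-SVP in the gas phase wherever nothing else is named, with each barrier counted from the minimum at the reactant end of the path. Between the two minima the calculation yields a reaction energy in electronic energy between the minima at the two ends of the path at M06-2X/def2-TZVP//B3LYP-D3(BJ)/def2-SVP in the gas phase that comes to -0.1 kcal/mol. At this level, the driving force between these minima is weaker than the forecaster expected. The geometry method itself gives a barrier of 43.7 kcal/mol in electronic energy above the minimum at the reactant end of the path at B3LYP-D3(BJ)/def2-SVP in the gas phase. A second single-point method has a barrier of 45.4 kcal/mol in electronic energy above the minimum at the reactant end of the path at ωB97M-V/def2-TZVP//B3LYP-D3(BJ)/def2-SVP in the gas phase. The reference method of this text arrives at a barrier of 48.2 kcal/mol in electronic energy above the minimum at the reactant end of the path at M06-2X/def2-TZVP//B3LYP-D3(BJ)/def2-SVP in the gas phase. Against that number, the blind forecast of 42.0 kcal/mol for the barrier in electronic energy above the minimum at the reactant end of the path at M06-2X/def2-TZVP//B3LYP-D3(BJ)/def2-SVP in the gas phase came out 6.2 kcal/mol too low.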